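`C[N:1]=[N+:8]=[N-:4].CC(=O)O[C:3]1=[CH:5]CCC1`

Two bonds have to be made, N1-C3 and N4-C5, and nothing in the drawing has to be broken outright. That much can be read from the structures, and it is worth checking atom by atom.

The first partner is methyl azide, `C[N:1]=[N+:8]=[N-:4]`. N1 carries the methyl group, N8 is the middle nitrogen with the formal positive charge, and N4 is the terminal nitrogen with the formal negative charge. The second partner is `CC(=O)O[C:3]1=[CH:5]CCC1`, a five-membered carbon ring with one double bond. C3 is the ring carbon that bears the acetoxy group through its oxygen, and C5 is its neighbour across the double bond, with one hydrogen. In the product, `CC(=O)O[C@:3]12CCC[C@H:5]1[N:4]=[N:8][N:1]2C`, N1 is joined to C3 and N4 to C5. A second five-membered ring has therefore closed, and it shares the C3-C5 edge with the carbocycle. In the drawing C3-C5 drops to a single bond and N1-N8 drops to a single bond. The reacting atoms are N1, N8, N4, C5 and C3, and at the transition state they form a ring of five atoms.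

What is left open by the drawing? How many stages does the path have? Where on it does the transition state lie? How far apart are the atoms of the two new bonds at the start of the stretch in which the bonds change, and what has the energy become there? How high is the barrier? And what do the two new bonds look like at the product end?

A sceptic wants the conventions fixed at the outset. For the bonding measures, charges are IAO charges and bond orders are Wiberg bond orders in the IAO basis. For the energies, what follows is electronic energy at B3LYP-D3(BJ)/def2-SVP in the gas phase wherever nothing else is named, with each barrier counted from the complex of the two partners.

On the number of stages, the path has a single stage. So one climb and one descent are to be followed, with no intermediate to look for.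

Start at the reactant end and look at the two gaps, nitrogen to carbon, on either side of the forming ring. In the calculation, at 1% of the stretch of the path in which the bonds change the electronic energy at B3LYP-D3(BJ)/def2-SVP in the gas phase is 9.5 kcal/mol above the complex of the two partners, with N1-C3 at 2.55 Å (bond order 0.05), N4-C5 at 2.56 Å (0.05).

The next thing to know is where the top is. Along this path the transition state comes at 38% of the stretch of the path in which the bonds change. Asked how that position is to be judged, the answer is that judged by how far the bond changes have come, the transition state is early.

How high is that top? The saddle point stands for an 18.2 kcal/mol barrier in electronic energy above the complex of the two partners at B3LYP-D3(BJ)/def2-SVP in the gas phase. One functional and a compact basis are a thin foundation for a height, and a second energy on the same geometry yields a 22.8 kcal/mol barrier in electronic energy above the complex of the two partners at ωB97M-V/def2-TZVP//B3LYP-D3(BJ)/def2-SVP in the gas phase.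

Beyond the top, each new bond has a midpoint that can be located. For the bond at the acetoxy-bearing carbon, N1-C3 is half changed at 58% of the stretch of the path in which the bonds change. For the bond at the carbon with the hydrogen, N4-C5 is half changed at 48% of that stretch.

What remains is the product end. There the things to inspect are the same two nitrogen-carbon contacts, now as edges of the new ring, and the energy relative to the starting complex. The computed path shows that at 99% of the stretch of the path in which the bonds change the electronic energy at B3LYP-D3(BJ)/def2-SVP in the gas phase is 19.2 kcal/mol below the complex of the two partners, with N1-C3 at 1.59 Å (bond order 0.90), N4-C5 at 1.51 Å (0.97).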